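Good morning, everyone; take the step as drawn: `COC[C:5](C(C)C)=[O+:4][BH3-:1]>>COC[C@@H:5](C(C)C)[O:4][BH2:1]`. What sits on the reacting atoms? Start at C5, the carbonyl carbon. It carries an isopropyl group and a methoxymethyl group, and it is doubly bonded to O4. The isopropyl group is attached through its branching carbon, which bears two methyl groups and one hydrogen. The methoxymethyl group is attached through its methylene carbon, and that places the ether oxygen one atom away from C5. Now look at O4. It bears a formal positive charge and has a single bond to B1. And B1? It bears a formal negative charge and three hydrogens, one of them named H1. So you are looking at a ketone with a borane unit on its oxygen, and this adduct is neutral overall.

The step drawn here, read from left to right, is a hydride shift from boron to carbon in the Lewis adduct of a borane and a carbonyl compound.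

Which bonds change? You can read that from the labels. H1-C5 forms. B1-H1 breaks. C5-O4 drops to a single bond. B1-O4 is drawn as a single bond on both sides of the reaction. The isopropyl and methoxymethyl groups stay as they are, and none of their bonds stands among those that change.

What do you have on the right-hand side? Count the neighbours of C5 in the product: H1, O4, the isopropyl group and the methoxymethyl group. Those are four different groups, which makes C5 a stereocentre, and the product is drawn with one definite configuration at that carbon. In the reactant, C5 has three neighbours and no such stereocentre. O4 now links C5 and B1 through two single bonds as drawn, and it carries no formal charge. What is left on boron? B1 holds O4 and two hydrogens, and it carries no formal charge either. Both formal charges of the adduct are gone, and the product is neutral as drawn, like the reactant. One molecule goes in and one molecule comes out, with H1 now on carbon.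

A bond's progress is the share made of its change in Wiberg bond order from end to end of the path; the energies, electronic, in the gas phase, at B3LYP-D3(BJ)/def2-SVP, count from the minimum at the reactant end of the path.

The step has a barrier of 15.8 kcal/mol and a reaction energy of -32.2 kcal/mol.

The saddle point in numbers: H1-C5 2.12 Å (bond order 0.05) and B1-H1 1.24 Å (bond order 0.89).

There the two forming and breaking bonds have come 5% of their way on the mean; in its class, 85 steps computed alike, the median is 10% and eight of ten lie between 4% and 14%: this step lies at the lower edge of that span, within a point of its end.

Halved at the median of their reaction energies, -37.5 kcal/mol, these steps show a median of 12% at the saddle points of the more downhill half and of 10% in the other half: 2 points apart, the more downhill half the further along, but step by step the tie is weak (a correlation of -0.16 between reaction energy and progress; short of -0.50): in this class the two halves do not part clearly; this step is of the less downhill half.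

Over 116 classes computed alike the classes' saddle points lie at a median of 27% in the most downhill third of the classes, by their median reaction energies (-107.7 kcal/mol to -31.9 kcal/mol), of 40% in the middle third and of 51% in the third at the uphill end (-6.0 kcal/mol to +37.8 kcal/mol); this step's class, at -37.5 kcal/mol, stands in the first third; for related steps textbooks know this direction, the more downhill the earlier the saddle point, as the Hammond postulate; inside this step's own class, as said, the halves do not show it.

Eight of ten or more of the steps of this step's class keep within 6 points of its median; allow for as much on a next step of the class.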